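Student: When someone quotes the barrier of this cycloaddition, which number do they mean?

Start with the structures. The diene `[CH2:9]=[CH:4]/[CH:1]=[CH:8]/F` carries a fluorine on its end carbon C8, and its other end, C9, is a plain methylene. The partner `C[C:6]1=[CH:7]CCC1=O` is a five-membered ring holding a ketone. Its double bond C6-C7 has a methyl group and the carbonyl carbon on C6, and only ring carbon on C7. C9-C6 forms and C8-C7 forms, closing a new six-membered ring, so C6 ends up with four carbon neighbours. The saddle point is endo.

The forecaster reasoned that building this quaternary centre would cost energy at the saddle point. It thought the fluorine would do little to help the diene, and it judged the cyclic enone only mildly activated. The barrier was therefore expected to lie above that of a plain diene with a simple acrylate-type partner. For the reaction energy, the forecaster reasoned that trading pi bonds for sigma bonds should release much energy. It expected the lost conjugation of the enone, the ring fusion and the quaternary centre to take some of that release away.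

A convention before any number: what follows is electronic energy at ωB97M-V/def2-TZVP on geometries from B3LYP-D3(BJ)/def2-SVP in the gas phase wherever nothing else is named, with each barrier counted from the separated molecules. For this saddle point the calculation finds a barrier of 21.0 kcal/mol in electronic energy above the separated molecules at ωB97M-V/def2-TZVP//B3LYP-D3(BJ)/def2-SVP in the gas phase. On that height, the blind forecast of 27.0 kcal/mol for the barrier in electronic energy above the separated molecules at ωB97M-V/def2-TZVP//B3LYP-D3(BJ)/def2-SVP in the gas phase lies 6.0 kcal/mol over the calculated value. The blind forecast of -33.0 kcal/mol for the reaction energy in electronic energy between the separate, relaxed molecules of the two sides at ωB97M-V/def2-TZVP//B3LYP-D3(BJ)/def2-SVP in the gas phase lies 7.7 kcal/mol over the calculated value.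

Now change the kind of energy. With vibrations in their ground state counted, going from electronic energy to electronic energy with zero-point energy at B3LYP-D3(BJ)/def2-SVP in the gas phase raises the barrier, counted from the separated molecules, by 1.9 kcal/mol. The enthalpy of activation is the difference in heat content between the saddle point and the reactants, thermal energy included. For it, going from electronic energy to enthalpy at B3LYP-D3(BJ)/def2-SVP in the gas phase moves the barrier, counted from the separated molecules, by 0.9 kcal/mol, which counts as about the same. The same saddle point also has a barrier of 37.0 kcal/mol in free energy (harmonic, 1 atm) above the separated molecules at ωB97M-V/def2-TZVP//B3LYP-D3(BJ)/def2-SVP in the gas phase. Treating the low modes differently yields a barrier of 37.2 kcal/mol in free energy (low modes after Grimme, 1 atm) above the separated molecules at ωB97M-V/def2-TZVP//B3LYP-D3(BJ)/def2-SVP in the gas phase. With the other standard state one obtains a barrier of 35.1 kcal/mol in free energy (harmonic, 1 M) above the separated molecules at ωB97M-V/def2-TZVP//B3LYP-D3(BJ)/def2-SVP in the gas phase.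

Next keep the geometries and vary the level: the barrier in electronic energy above the separated molecules in the gas phase, always with the saddle point and the minima on both sides as optimised at B3LYP-D3(BJ)/def2-SVP, comes to 14.4 kcal/mol at B3LYP-D3(BJ)/def2-SVP, 12.8 kcal/mol at PBE0-D3(BJ)/def2-SVP, 20.2 kcal/mol at ωB97X-D/6-311+G(d,p), 22.4 kcal/mol at ωB97X-D/def2-TZVP and 21.0 kcal/mol at ωB97M-V/def2-TZVP. Against the geometry's own level, in electronic energy in the gas phase, the change from B3LYP-D3(BJ)/def2-SVP to ωB97X-D/def2-TZVP//B3LYP-D3(BJ)/def2-SVP raises the barrier, counted from the separated molecules, by 8.0 kcal/mol.

Finally the medium: going from the gas phase to the SMD (solvation model based on density) continuum model of acetonitrile at B3LYP-D3(BJ)/def2-SVP, in electronic energy, moves the barrier, counted from the separated molecules, by 0.3 kcal/mol, which counts as about the same, and going from the gas phase to the SMD (solvation model based on density) continuum model of toluene at B3LYP-D3(BJ)/def2-SVP, in electronic energy, moves the barrier, counted from the separated molecules, by 0.9 kcal/mol, which counts as about the same.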